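`CS[C:9](=[S:3])[O:2][c:1]1ccccc1-c1ccc(Br)cc1>>CS[C:9]([S:3][c:1]1ccccc1-c1ccc(Br)cc1)=[O:2]`

`CS[C:9](=[S:3])[O:2][c:1]1ccccc1C(C)=O>>CS[C:9]([S:3][c:1]1ccccc1C(C)=O)=[O:2]`

Read from left to right, both reactions drawn here are of one class: each is a 1,3 shift of an aryl group from oxygen to sulfur in O-aryl thiono compounds.

Both reactions share the same working end. A benzene ring carries an oxygen, O2, on its carbon C1. O2 is joined to the thiocarbonyl carbon C9, which has a double bond to the sulfur S3 and also bears a methylthio group. The four atoms C1, O2, C9 and S3 do the reacting in the 4-bromophenyl member and the acetyl member alike. C1-S3 forms and C1-O2 breaks. O2-C9 rises to a double bond, and C9-S3 drops to a single bond.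

What differs is one group on the benzene ring. In the 4-bromophenyl member that group is a second benzene ring, with a bromine para to the link between the two rings. In the acetyl member it is an acetyl group, a methyl ketone bound to the ring through its carbonyl carbon. Each group stands on the ring carbon next to C1, ortho to O2. It is a neighbour of a reacting atom and takes no bond change itself.

In each product, C9 is a carbonyl carbon with O2 as its oxygen, and it keeps the methylthio group. S3 now links C9 to C1, and the changed group stands ortho to that sulfur on the ring. The acetyl member's product keeps its ketone, and the 4-bromophenyl member's product keeps its bromine.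

Electronic energy and the gas phase apply to every barrier here; no lower barrier is named where the two lie within 1.0 kcal/mol; the zero of both barriers is the reactant at its lowest located minimum; no structure is optimised anew for either level: the geometries are those of B3LYP-D3(BJ)/def2-SVP.

For the 4-bromophenyl member the barrier at B3LYP/def2-SVP is 40.1 kcal/mol, for the acetyl member it is 37.8 kcal/mol; the acetyl member's is the lower by 2.3 kcal/mol.

At B3LYP-D3(BJ)/def2-SVP the barrier is 40.8 kcal/mol for the 4-bromophenyl member and 38.7 kcal/mol for the acetyl member; between the two lies a gap of 2.1 kcal/mol, the acetyl member being the lower.

With the change of level the 4-bromophenyl member's barrier moves by +0.7 kcal/mol and the acetyl member's by +0.9 kcal/mol; the gap, the acetyl member's barrier less the 4-bromophenyl member's, goes from -2.3 kcal/mol to -2.1 kcal/mol: a move of 0.2 kcal/mol.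

Among 160 counted pairs that 145 reactions of the class form, the same change of level moves a barrier by 0.3 kcal/mol in the median and a pair's gap by 0.1 kcal/mol, sizes without sign; eight of ten gaps move by 0.5 kcal/mol or less; of the 48 pairs with a called gap at B3LYP/def2-SVP the order is the same at B3LYP-D3(BJ)/def2-SVP for 39, the other way round for none and too close to call for 9; this pair is among those counted.

With a further pair of the class in view, what the gap is at B3LYP/def2-SVP serves as the estimate at B3LYP-D3(BJ)/def2-SVP, and eight of ten stay within 0.5 kcal/mol of that; a single barrier is another matter: its median move, 0.3 kcal/mol, is at least twice the gap's, 0.1 kcal/mol; the 0.5 kcal/mol comes from the spread of the gaps' moves and says nothing of the error of either level.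

Here the gap moves by 0.2 kcal/mol, which is within the allowance of 0.5 kcal/mol; and the order stands: the lower barrier is the acetyl member's at B3LYP/def2-SVP and at B3LYP-D3(BJ)/def2-SVP.

How often such an estimate holds was counted on some computed cases of the class; for further cases it may hold less often.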